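Two bonds form in `Cl[C:7]1=[CH:9]C[CH:8]=[CH:6]1.c1coc([CH:4]=[O:5])n1>>Cl[C:7]1=[CH:6][C@@H:8]2C[C@H:9]1[C@H:4](c1ncco1)[O:5]2`: C9-C4 and C8-O5. C4-O5 drops to a single bond, C9-C7 and C6-C8 each drop to a single bond, and C7-C6 rises to a double bond. The chlorine stays on C7 and the oxazole ring stays on C4. The product is a bridged bicycle: C8 and C9 are linked through the methylene carbon, through C6 and C7, and through O5 and C4. The step drawn here, read from left to right, is a hetero-Diels-Alder reaction of a diene with a heterodienophile. The transition state is endo, and its reacting atoms form a ring of six atoms.

One saddle point can be quoted as several correct barriers. How high is it in each kind of energy, and which way does each move from one kind to the next push the number?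

Convention for these notes: here the level is ωB97M-V/def2-TZVP//B3LYP-D3(BJ)/def2-SVP in the gas phase, energies are told in electronic energy and a barrier is measured from the separated molecules, save where something else is named. The calculation gives the step a barrier of 15.7 kcal/mol in electronic energy above the separated molecules at ωB97M-V/def2-TZVP//B3LYP-D3(BJ)/def2-SVP in the gas phase.

Now the walk through the kinds, starting from that bare electronic energy. Zero-point energy is the first correction: going from electronic energy to electronic energy with zero-point energy at B3LYP-D3(BJ)/def2-SVP in the gas phase raises the barrier, counted from the separated molecules, by 1.9 kcal/mol. This kind of energy gives the step a barrier of 17.6 kcal/mol in electronic energy with zero-point energy above the separated molecules at ωB97M-V/def2-TZVP//B3LYP-D3(BJ)/def2-SVP in the gas phase.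

Enthalpy is next, and the step carries a barrier of 16.9 kcal/mol in enthalpy above the separated molecules at ωB97M-V/def2-TZVP//B3LYP-D3(BJ)/def2-SVP in the gas phase. Put as a shift, going from electronic energy to enthalpy at B3LYP-D3(BJ)/def2-SVP in the gas phase raises the barrier, counted from the separated molecules, by 1.2 kcal/mol.

Free energy needs care, with the low modes and the standard state both in play. The plain harmonic version comes first, and the computed value is a barrier of 31.0 kcal/mol in free energy (harmonic, 1 atm) above the separated molecules at ωB97M-V/def2-TZVP//B3LYP-D3(BJ)/def2-SVP in the gas phase. In shift form, going from electronic energy to free energy (harmonic, 1 atm) at B3LYP-D3(BJ)/def2-SVP in the gas phase raises the barrier, counted from the separated molecules, by 15.3 kcal/mol.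

The treatment of low modes after Grimme gives each vibration an entropy between that of a harmonic oscillator and that of a free rotor, closer to the rotor the softer the vibration, and it keeps zero-point energy and enthalpy harmonic. With that treatment the step stands at a barrier of 31.7 kcal/mol in free energy (low modes after Grimme, 1 atm) above the separated molecules at ωB97M-V/def2-TZVP//B3LYP-D3(BJ)/def2-SVP in the gas phase. As a shift, going from electronic energy to free energy (low modes after Grimme, 1 atm) at B3LYP-D3(BJ)/def2-SVP in the gas phase raises the barrier, counted from the separated molecules, by 16.0 kcal/mol.

The standard state is the last switch. In the harmonic treatment the saddle point then carries a barrier of 29.1 kcal/mol in free energy (harmonic, 1 M) above the separated molecules at ωB97M-V/def2-TZVP//B3LYP-D3(BJ)/def2-SVP in the gas phase. The matching shift reads like this: going from electronic energy to free energy (harmonic, 1 M) at B3LYP-D3(BJ)/def2-SVP in the gas phase raises the barrier, counted from the separated molecules, by 13.4 kcal/mol. With the low modes after Grimme, the same switch brings a barrier of 29.8 kcal/mol in free energy (low modes after Grimme, 1 M) above the separated molecules at ωB97M-V/def2-TZVP//B3LYP-D3(BJ)/def2-SVP in the gas phase. Once again as a shift, going from electronic energy to free energy (low modes after Grimme, 1 M) at B3LYP-D3(BJ)/def2-SVP in the gas phase raises the barrier, counted from the separated molecules, by 14.1 kcal/mol.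

Where does the step lead? The path ends on a -7.7 kcal/mol reaction energy in electronic energy between the minima at the two ends of the path at ωB97M-V/def2-TZVP//B3LYP-D3(BJ)/def2-SVP in the gas phase. The same path shows a -1.8 kcal/mol reaction energy in electronic energy between the minima at the two ends of the path at B3LYP-D3(BJ)/def2-SVP in the gas phase.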